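Two bonds must form in `CC(C)(C)/[CH:7]=[N+:4](/C)[O-:2].C[CH:6]=[CH2:3]>>CC(C)(C)[C@@H:7]1[N:4](C)[O:2][CH2:3][C@@H:6]1C`: C7-C6 and O2-C3. No drawn bond breaks. C7-N4 drops to a single bond. C6-C3 drops to a single bond as well. N4-O2 is drawn as a single bond on both sides. The step drawn here, read from left to right, is a 1,3-dipolar cycloaddition of a nitrone to an alkene.

Now I place the atoms. C7 carries the tert-butyl group and one hydrogen. N4 carries a methyl group and O2. N4 bears the formal plus charge, and O2 bears the formal minus charge. On the alkene, C6 holds the methyl group and one hydrogen, and C3 is the methylene end. C7 has to meet C6. O2 has to meet C3. Both new bonds end on the alkene carbons: C6 gets carbon, C3 gets oxygen. That closes a five-membered ring in the product as drawn. Its atoms run C7, N4, O2, C3, C6, and back to C7. I commit to this atom map. In the product both formal charges are gone. C7 and C6 are now stereocentres. C6 keeps its methyl group. C7 keeps the tert-butyl group. The path I follow is the exo one.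

Open for me: where the transition state lies, how high it stands, and how far the bond changes have come there. I fix my terms before any number. What follows is electronic energy at B3LYP-D3(BJ)/def2-SVP in the gas phase, with each barrier counted from the complex of the two partners, wherever nothing else is named. The bond orders are of Wiberg's kind, in the IAO basis and the charges are IAO charges.

I take C7-C6 and O2-C3 now. At 1% of the stretch of the path in which the bonds change, the electronic energy at B3LYP-D3(BJ)/def2-SVP in the gas phase is 9.9 kcal/mol above the complex of the two partners, with C7-C6 at 2.79 Å (bond order 0.05), O2-C3 at 2.62 Å (0.06).

Where does the transition state lie? The transition state comes at 50% of the stretch of the path in which the bonds change. How high is the barrier? The calculation gives a 23.1 kcal/mol barrier above the complex of the two partners, in electronic energy at B3LYP-D3(BJ)/def2-SVP in the gas phase. Beside it stands a 27.7 kcal/mol barrier above the complex of the two partners, in electronic energy at ωB97M-V/def2-TZVP//B3LYP-D3(BJ)/def2-SVP in the gas phase. How far have the bond changes come at that saddle point? Judged by how far the bond changes have come, the transition state is early. The path runs in one stage.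

I turn to C7-C6 and O2-C3 once more. At 98% of the stretch of the path in which the bonds change, the electronic energy at B3LYP-D3(BJ)/def2-SVP in the gas phase is 9.4 kcal/mol below the complex of the two partners, with C7-C6 at 1.68 Å (bond order 0.92), O2-C3 at 1.58 Å (0.88). The point at 98% of that stretch is not the path's end: its energy stands 9.7 kcal/mol above the minimum at the product end of the path. The computed step comes out at a -19.1 kcal/mol reaction energy between the minima at the two ends of the path, in electronic energy at B3LYP-D3(BJ)/def2-SVP in the gas phase.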